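`F[CH2:3]/[CH:10]=[CH:2]\[CH:7]=[CH:1]/[CH:9]=[CH2:11]>>F/[CH:3]=[CH:10]/[CH:2]=[CH:7]\[CH:1]=[CH:9]/[CH3:11]`

`CC(C)(C)[CH2:3]/[CH:10]=[CH:2]\[CH:7]=[CH:1]/[CH:9]=[CH2:11]>>CC(C)(C)/[CH:3]=[CH:10]/[CH:2]=[CH:7]\[CH:1]=[CH:9]/[CH3:11]`

The two reactions shown share their class: either one, taken from left to right as drawn, is a [1,7]-sigmatropic hydrogen shift.

The single change between the two structures is the group on C3: the fluoro member bears a fluorine atom there, the tert-butyl member a tert-butyl group. On the left-hand side of each reaction stands an open chain of seven labelled carbon atoms, running C3, C10, C2, C7, C1, C9, C11. Its double bonds are C10-C2, C7-C1 and C9-C11, which leaves C11 as a methylene end; C3 is a saturated carbon bearing H3, a second hydrogen and the group. On the right-hand side of each reaction stands an isomer of that chain, with C11 as a methyl end and C3 as an alkene carbon. The bond changes are the same for both members. H3-C11 forms and H3-C3 breaks. C3-C10, C2-C7 and C1-C9 each rises to a double bond; C10-C2, C7-C1 and C9-C11 each drops to a single bond. On both sides the group stands directly on C3, an atom whose bonds change: on the left-hand side it shares that carbon with H3, and on the right-hand side it stands on one carbon of the C3-C10 double bond. C11, the partner of H3 on the right-hand side, lies at the opposite end of the chain from the group.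

Which member has the lower, that is the more negative, reaction energy is said only for differences above 1.0 kcal/mol; the structures of reactants and products were optimised once, in the gas phase, and both media use them; the level B3LYP-D3(BJ)/def2-SVP and electronic energy are common to the four reaction energies; right-hand side less left-hand side, taken between the reactant and the product, each at its lowest located minimum: that is either member's reaction energy.

Taken in the gas phase, the reaction energy is -4.7 kcal/mol in the fluoro member's case and -2.5 kcal/mol in the tert-butyl member's: a difference of 2.2 kcal/mol, and the fluoro member lies lower.

In a conductor-like polarizable continuum model of toluene the fluoro member shows a reaction energy of -4.4 kcal/mol, the tert-butyl member one of -2.6 kcal/mol; the fluoro member's reaction energy is the lower of the two, by 1.8 kcal/mol.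

The difference, the tert-butyl member's reaction energy less the fluoro member's, is itself a reaction energy: that of a formal exchange, the tert-butyl member's reaction run forwards and the fluoro member's run backwards.

As the medium changes, the fluoro member's reaction energy shifts by +0.3 kcal/mol, the tert-butyl member's by -0.1 kcal/mol; the difference reads +2.2 kcal/mol in the gas phase and +1.8 kcal/mol in the conductor-like model of toluene and so changes by 0.4 kcal/mol.

From 63 reactions of this class 140 pairs were formed and counted: a reaction energy shifts by 0.1 kcal/mol in the median, a difference by 0.1 kcal/mol (sizes only); eight in ten differences change by 0.3 kcal/mol at most; a lower member is named in the gas phase in 90 pairs; in the conductor-like model of toluene that member stays lower in 88, gives way in none, and the call is too close in 2; this pair was itself counted.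

If the pair is a new one of this class, no correction is applied: the difference in the gas phase is taken over in the conductor-like model of toluene, and eight times out of ten that misses by 0.3 kcal/mol or less; of the 90 ranked pairs the ranking survives in 88; single reaction energies are shifted no more than differences in this class: 0.1 kcal/mol against 0.1 kcal/mol in the median; what is measured is the change of medium, not the error of the continuum model.

Held against that rule, this pair's difference changes by 0.4 kcal/mol, outside the rule's 0.3 kcal/mol; in the gas phase as in the conductor-like model of toluene, the lower reaction energy belongs to the fluoro member.

How often such an estimate holds was counted on some computed cases of the class; for further cases it may hold less often.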